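How far along its path does the saddle point of `C[CH:3]=[N+:5]=[N-:1].C/[CH:6]=[N:2]/c1ccc(Cl)cc1>>C[C@H:3]1[N:5]=[N:1][N:2](c2ccc(Cl)cc2)[C@@H:6]1C` lie, and how does that stand among steps of the same class?

Let us start with the bonds that have to be made: C3-C6 and N1-N2 are the two that form, and none has to be broken outright. The two molecules that meet are `C[CH:3]=[N+:5]=[N-:1]`, with the chain C3, N5, N1, and `C/[CH:6]=[N:2]/c1ccc(Cl)cc1`, with C6 doubly bonded to N2. As drawn, from left to right, this step is a 1,3-dipolar cycloaddition of a diazo compound to an imine.

Take the diazo partner slowly. C3 is its carbon end: it carries a methyl group and one hydrogen, and it is doubly bonded to N5. N5 is the middle nitrogen and bears the formal positive charge. N1 is the terminal nitrogen and bears the formal negative charge.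

Now the imine. C6 also carries a methyl group and one hydrogen. N2 carries a phenyl ring with a chlorine at the ring position opposite N2. Each of the two carbons that meet therefore bears one methyl group, and the nitrogen that meets N1 bears the aryl ring.

Next, read the right-hand side, `C[C@H:3]1[N:5]=[N:1][N:2](c2ccc(Cl)cc2)[C@@H:6]1C`. It is a ring of five atoms, running C3, N5, N1, N2, C6 and back to C3, with three nitrogens side by side. C3-N5 drops to a single bond, and C6-N2 drops to a single bond. N5 and N1 are drawn doubly bonded on both sides of the arrow, and the product drawn carries no formal charges. The methyl groups stay on C3 and C6, which are now neighbours in the ring and are both drawn as stereocentres. The aryl ring stays on N2, which is joined to C6 and N1.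

Between these two ends lies the saddle point, where the reacting atoms form a ring of five atoms. The calculation followed a path from that saddle point down to both ends.

Energies are electronic, at B3LYP-D3(BJ)/def2-SVP in the gas phase, counted from the complex of the two partners; how far a bond has come means the share made of its change in Wiberg bond order between the path's two ends. The step has a barrier of 17.9 kcal/mol and a reaction energy of -22.4 kcal/mol. The saddle point in numbers: C3-C6 2.03 Å (bond order 0.47) and N1-N2 2.35 Å (bond order 0.24). On the mean the two forming bonds have come 34% of their way at the saddle point; the 53 steps of its class computed alike show a median of 37%, eight of ten between 33% and 41%: this step lies at the lower edge of that span, within a point of its end. Of these steps the half with a reaction energy of -14.6 kcal/mol or under has its saddle points at a median of 34%, the other half at 40%: in this class the bonds have come less far at the saddle points of the more downhill steps; this step is of the more downhill half. Three classes computed alike, in the order of their median reaction energies, each with that median and with the median of how far the bonds have come at its saddle points: an intramolecular Diels-Alder reaction, 342 steps: -36.4 kcal/mol, 35%; this step's class, 53 steps: -14.6 kcal/mol, 37%; a cheletropic loss of sulfur dioxide from a 3-sulfolene to a diene, 495 steps: +1.0 kcal/mol, 54%. In 60 of every 100 steps of this step's class the bond that stands in C3-C6's place is further along at the saddle point than the one in N1-N2's, in 0 the other way round; in 40 the two are level or no call can be made; in this step C3-C6 is the further along. A next step of this step's class has 4 points to allow for around the class's median: eight of ten or more of its steps keep within that; less far the more downhill that next step is. At the more reliable ωB97M-V/def2-TZVP the median reaction energy for the cheletropic loss of sulfur dioxide from a 3-sulfolene to a diene would be about +14 kcal/mol in place of +1.0 kcal/mol.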